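A: In `c1(C#N)c(cc(-c2cc3c(cc2)CCCC3)n[c:3]1[Cl:9])-c1ccc(cc1)C(C)C.C[S-:5]>>c1(ccc2c(c1)CCCC2)-c1n[c:3](c(C#N)c(c1)-c1ccc(cc1)C(C)C)[S:5]C.[Cl-:9]`, C3-S5 forms and C3-Cl9 breaks. C3 is the ring carbon between the ring nitrogen and the carbon that bears the cyano group. In the reactants the negative charge stands on S5; in the products it stands on Cl9, as chloride. Each step is an attack by an anion on an aromatic carbon that carries a halogen.
B: And the other reaction?
A: Here it is: `n1[c:3](c(c(-c2ccc(cc2)C(C)C)cc1-c1cc2c(CCCC2)cc1)C#N)[Cl:9].[S-:5]c1ccccc1>>n1c(-c2ccc3c(CCCC3)c2)cc(c(C#N)[c:3]1[S:5]c1ccccc1)-c1ccc(C(C)C)cc1.[Cl-:9]`. It has the same substrate and the same two bonds, C3-S5 and C3-Cl9.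
B: What exactly has been changed?
A: One group, the one bonded to S5. The methanethiolate has a methyl group there; the thiophenolate has a benzene ring, joined through one of its carbons. Of the reacting atoms, S5 is the one that belongs to the change. C3 and Cl9 belong to the substrate.
B: Then the open questions. How high is the barrier in each member? How long is each of the two bonds at each transition state? What is the reaction energy of each member?
A: Take the barrier. Barriers count from the complex of both partners, as gas-phase electronic energy. The energies and geometries were obtained with a neural network potential named OrbMol v2. Going from the thiophenolate member to the methanethiolate member lowers the barrier by 8.4 kcal/mol, from 13.7 kcal/mol to 5.3 kcal/mol. A single conformer and arrangement of the partners was followed, and a lower one is not ruled out.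
B: The change stands on S5. The next bond to ask about is C3-S5. How long is it at each transition state?
A: C3-S5 at the transition state of the methanethiolate member, 2.60 Å, is longer than that bond at the transition state of the thiophenolate member, 2.29 Å.
B: And C3-Cl9, the bond that breaks?
A: C3-Cl9 at the transition state of the thiophenolate member, 1.80 Å, is longer than that bond at the transition state of the methanethiolate member, 1.75 Å.
B: And the reactants against the products, member by member?
A: The reaction energy between the minima at either end, with the products still together as one complex for the methanethiolate member, -32.6 kcal/mol, is lower than that for the thiophenolate member, -6.0 kcal/mol. The potential aims to copy ωB97M-V with def2-TZVPD. A fit to DFT on similar steps lowered the energy of the saddle point by three tenths of a kcal/mol.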